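One drawing is all the forecaster began from. The step is `C[CH:8]([OH:2])[CH:3](O)[C:9]#N>>C[CH:8]([C:9]#N)[CH:3](O)[OH:2]`. The forecaster thought at once of a swap between two neighbouring carbons.

On the left, C8 carries the methyl group and the hydroxyl oxygen O2, and C3 carries a second hydroxyl group and the cyano group through C9. On the right, the cyano group stands on C8, and C3 carries both hydroxyl groups. Reading the two sides against each other, C8-C9 and C3-O2 form, while C3-C9 and C8-O2 break. No bond to hydrogen changes, and the chain from the methyl group through C8 to C3 stays as it is. The reacting atoms C3, O2, C8 and C9 make a ring of four atoms at the transition state.

The forecaster reasoned that O2 and C9 would have to cross in opposite directions in a single event. It argued, mistakenly, that no lone pair on a neighbouring atom could push one group out while the other departs; in fact the hydroxyl oxygen on C3 has a lone pair that can help push cyanide out. The forecaster concluded that all the partial bonds would have to form and break at once, and that this should make for a hard climb. The forecaster judged the two sides to be roughly balanced, so the transition state should sit about halfway along the path. The forecaster pictured O2 bridging C3 and C8 nearly evenly, with the cyano carbon doing the same. Both carbon-oxygen distances were expected to come out close to each other, and C8-O2 should stay marginally shorter than C3-O2 because the product might gain a little from its two hydroxyl groups on one carbon.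

Now for the calculation. What follows is electronic energy at ωB97M-V/def2-TZVP on geometries from B3LYP-D3(BJ)/def2-SVP in the gas phase wherever nothing else is named, with each barrier counted from the minimum at the reactant end of the path. The climb is the first thing a chemist asks about. Keeping the structures of the saddle point and of the minima on both sides as B3LYP-D3(BJ)/def2-SVP gave them, the barrier in electronic energy above the minimum at the reactant end of the path in the gas phase is 84.3 kcal/mol at B3LYP-D3(BJ)/def2-SVP, 88.7 kcal/mol at M06-2X/def2-TZVP and 84.5 kcal/mol at ωB97M-V/def2-TZVP. The blind forecast of 58.0 kcal/mol for the barrier in electronic energy above the minimum at the reactant end of the path at ωB97M-V/def2-TZVP//B3LYP-D3(BJ)/def2-SVP in the gas phase was 26.5 kcal/mol too low. The step also has an energy balance between its two ends, and the calculation comes to a reaction energy of -11.1 kcal/mol in electronic energy between the minima at the two ends of the path at ωB97M-V/def2-TZVP//B3LYP-D3(BJ)/def2-SVP in the gas phase. At this level the step runs further downhill than the forecaster's guess of roughly balanced sides.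

Next come the distances, and the oxygen is the place to start. The optimised structures have C3-O2 measuring 1.40 Å at the product end of the path and C3-O2 measuring 1.87 Å at the transition state. The forecast of 1.97 Å for C3-O2 was 0.10 Å too long, which counts as a hit. On the bond that O2 leaves, the calculation has C8-O2 measuring 1.41 Å at the reactant end of the path and C8-O2 measuring 1.78 Å at the transition state. The forecast of 1.93 Å for C8-O2 was 0.15 Å too long, which counts as a hit.

The cyano carbon has its own pair of bonds to inspect. Its old bond shows C3-C9 measuring 1.48 Å at the reactant end of the path and C3-C9 measuring 2.48 Å at the transition state. Its new bond shows C8-C9 measuring 2.31 Å and C8-C9 measuring 1.47 Å at the product end of the path.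

The next question is how far each bond has travelled. By bond order is meant the Wiberg bond order in the IAO basis, by charge the IAO charge, at B3LYP-D3(BJ)/def2-SVP. Around the cyano carbon there is a C3-C9 bond order of 0.11 at the transition state and a C8-C9 bond order of 0.24. Around the oxygen there is a C8-O2 bond order of 0.50 and a C3-O2 bond order of 0.40.

Charges can be read on the two carbons of the breaking C3-C9 bond. For the cyano carbon itself, the calculation sets a charge of 0.10 e on C9 at the reactant end of the path beside a charge of -0.33 e on C9 at the transition state. At the carbon it departs from, the pair is a charge of 0.06 e on C3 at the reactant end of the path and a charge of 0.30 e on C3 at the transition state.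

Then each bond's progress can be taken in turn. C3-C9 has made 89% of its change in bond order, and C8-C9 has made 23% of its change in bond order. C8-O2 has made 49% of its change in bond order, and C3-O2 has made 39% of its change in bond order. The path runs in one stage, and along the path C3-C9 changes before C8-O2. On average the four forming and breaking bonds stand at 50% of their change in bond order at the transition state. The blind forecast that the transition state would be central holds: this is a central transition state.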